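`FC(F)(F)c1ccc[n:5][c:9]1[N:2]=[N+:6]=[N-:7]`

What separates the barrier of this step at two levels of theory, and what allowance belongs to a next step of its class? An azide group sits on C9 of a pyridine ring, directly beside the ring nitrogen N5, and a trifluoromethyl group stands on the other ring neighbour of C9: `FC(F)(F)c1ccc[n:5][c:9]1[N:2]=[N+:6]=[N-:7]>>FC(F)(F)c1ccc[n:5]2[n:7][n:6][n:2][c:9]12`. As drawn, from left to right, this step is an azide-tetrazole ring closure. The azide chain runs from C9 through N2 and N6 to the end atom N7, with a formal positive charge on N6 and a formal negative charge on N7. N5 is bonded to two ring atoms and bears no substituent. Counted along C9, N2 and N6, N5 and N7 stand four bonds apart, so joining them closes a five-membered ring. One bond forms: N5-N7. C9-N2 gains double-bond character. The product `FC(F)(F)c1ccc[n:5]2[n:7][n:6][n:2][c:9]12` holds a new ring of N5, N7, N6, N2 and C9, fused to the six-membered ring at N5 and C9. N5 now bears N7 as a third neighbour, and N7 bears both N5 and N6. The geometries come from B3LYP-D3(BJ)/def2-SVP; the barriers, electronic energies in the gas phase, count from the reactant at its lowest located minimum. -3.5 kcal/mol: by so much this step's barrier moves from M06-2X/def2-TZVP, 24.0 kcal/mol, to ωB97M-V/def2-TZVP, 20.5 kcal/mol. The moves of 430 steps computed alike in its class have the median -3.4 kcal/mol; eight of ten moves range from -3.6 kcal/mol to -2.9 kcal/mol: this step lies inside that span. The class's median added to the barrier at M06-2X/def2-TZVP estimates the barrier at ωB97M-V/def2-TZVP for a next step computed alike, 0.5 kcal/mol being the allowance: no fewer than eight of ten counted steps lay within the allowance. Left as they are, this step's two barriers are 3.5 kcal/mol apart; once the median is added the distance is 0.1 kcal/mol (the sum: 20.6 kcal/mol): within the allowance. The 430 steps counted include this step.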